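`C[Si](C)(C)OC[C@:3]1(F)[N:2]=[N:5]1`

C3 is the atom to read first. It carries one fluorine atom directly. It also carries a methylene group, and that methylene leads on to an oxygen, which is capped by a trimethylsilyl group with its three methyl groups on silicon. Neither the oxygen nor the silicon touches the ring: the methylene stands between the oxygen and C3. The ring itself has three members, C3, N2 and N5, and as drawn N2 and N5 are joined by a double bond, with no hydrogen on either nitrogen.

The step as drawn is `C[Si](C)(C)OC[C@:3]1(F)[N:2]=[N:5]1>>C[Si](C)(C)OC[C:3]F.[N:2]#[N:5]`. The step drawn here, read from left to right, is a loss of dinitrogen from a diazirine to a carbene.

On the right of the arrow the ring is gone. C3-N2 and C3-N5 are the two bonds that break, and no new bond is drawn between any two atoms. N2 and N5 leave as a molecule of their own, `[N:2]#[N:5]`, with N2-N5 drawn as a triple bond. C3 stays behind in `C[Si](C)(C)OC[C]F`, with two bonds drawn to it: one to fluorine and one to the methylene. The oxygen, the silicon and its methyl groups are drawn alike on both sides of the arrow.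

A working chemist wants to know what this step costs and what the ring looks like on the way through. The figures need a common footing for that. The setting, unless another is named: electronic energy, B3LYP-D3(BJ)/def2-SVP, the gas phase; a barrier is measured from the minimum at the reactant end of the path. The bond orders are of Wiberg's kind, in the IAO basis.

The two bonds to watch along the path are C3-N2 and C3-N5, both in the ring. 3% into the stretch of the path in which the bonds change, the electronic energy at B3LYP-D3(BJ)/def2-SVP in the gas phase stands at 15.3 kcal/mol above the minimum at the reactant end of the path; C3-N2 is 1.49 Å long (bond order 0.95), C3-N5 is 1.61 Å long (0.87).

Where on the path does the transition state lie? The transition state comes at 35% of the stretch of the path in which the bonds change.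

What do C3-N2 and C3-N5 look like at that point? 35% into the stretch of the path in which the bonds change, the electronic energy at B3LYP-D3(BJ)/def2-SVP in the gas phase stands at 34.2 kcal/mol above the minimum at the reactant end of the path; C3-N2 is 1.73 Å long (bond order 0.65), C3-N5 is 2.01 Å long (0.53).

How high is that top? The climb comes out as a 34.2 kcal/mol barrier at B3LYP-D3(BJ)/def2-SVP in the gas phase, in electronic energy, above the minimum at the reactant end of the path. Right beside it stands a 34.6 kcal/mol barrier at ωB97M-V/def2-TZVP//B3LYP-D3(BJ)/def2-SVP in the gas phase, in electronic energy, above the minimum at the reactant end of the path.

Is this transition state early or late? At the transition state the two breaking bonds stand, on average, at 39% of their change in bond order; under 40% counts as early and over 60% as late, so it is early; the per cent of the stretch measures something else, the place on the way. Along the path the bonds change in one stage.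

Past the top, the ring bonds at C3 are the ones to read once more, C3-N2 and C3-N5. 74% into the stretch of the path in which the bonds change, the electronic energy at B3LYP-D3(BJ)/def2-SVP in the gas phase stands at 21.9 kcal/mol above the minimum at the reactant end of the path; C3-N2 is 2.20 Å long (bond order 0.17), C3-N5 is 2.47 Å long (0.11). At 74% of that stretch the path is not yet at its end: the energy there lies 12.3 kcal/mol above the minimum at the product end of the path. The step as a whole carries a 9.6 kcal/mol reaction energy at B3LYP-D3(BJ)/def2-SVP in the gas phase, in electronic energy, between the minima at the two ends of the path.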